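`[H]/N=[C:1](/N)[C:6](=C=C)/[C-:5]=[O+:3]\[H]`

Three atoms carry this step: C1, C5 and C6, and at the saddle point they close into a ring of three reacting atoms. The starting structure is `[H]/N=[C:1](/N)[C:6](=C=C)/[C-:5]=[O+:3]\[H]`. Here C1, the amidine carbon with its imine nitrogen and its amino group, is bonded to C6. C6 also holds the allene chain and the neighbouring carbon C5, which is drawn with a negative formal charge next to a protonated, positively charged O3. The product is `[H]/N=[C:1](/N)[C:5]([OH:3])=[C:6]=C=C`. Reading one structure against the other, the amidine group moves from one carbon to its neighbour: C5-C1 forms and C1-C6 breaks. In the same step C5-O3 drops to a single bond, leaving a plain hydroxyl group on C5, and C5-C6 rises to a double bond, so that C6 becomes part of a chain of three cumulated double bonds. The formal charges of the starting structure are gone in the product.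

As someone who makes molecules and reads such results from outside, I have two plain questions. How high is the climb for this shift of a carbon group? And how far does the answer depend on the level named beside the number? The saddle point and the minima on both sides of it were optimised at B3LYP-D3(BJ)/def2-SVP; every other level is a single point on those structures. A word on conventions before any energy: barriers are counted from the minimum at the reactant end of the path; unless something else is named they are given in electronic energy, in the gas phase, at B3LYP-D3(BJ)/def2-SVP.

For the climb at the level of the geometries, the result is a 32.7 kcal/mol barrier in electronic energy above the minimum at the reactant end of the path at B3LYP-D3(BJ)/def2-SVP in the gas phase. Across the step the same level gives a -39.4 kcal/mol reaction energy in electronic energy between the minima at the two ends of the path at B3LYP-D3(BJ)/def2-SVP in the gas phase.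

Next comes the same method with the dispersion term left out, where the calculation finds a 31.9 kcal/mol barrier in electronic energy above the minimum at the reactant end of the path at B3LYP/def2-SVP//B3LYP-D3(BJ)/def2-SVP in the gas phase. On the part of that term, at B3LYP-D3(BJ)/def2-SVP, in electronic energy, the D3(BJ) dispersion term moves the barrier, counted from the minimum at the reactant end of the path, by 0.8 kcal/mol, which counts as about the same. The reaction energy there is a -40.6 kcal/mol reaction energy in electronic energy between the minima at the two ends of the path at B3LYP/def2-SVP//B3LYP-D3(BJ)/def2-SVP in the gas phase.

The third level yields a 32.9 kcal/mol barrier in electronic energy above the minimum at the reactant end of the path at M06-2X/def2-TZVP//B3LYP-D3(BJ)/def2-SVP in the gas phase, and for the whole step a -38.0 kcal/mol reaction energy in electronic energy between the minima at the two ends of the path at M06-2X/def2-TZVP//B3LYP-D3(BJ)/def2-SVP in the gas phase. Set against the level of the geometries, in electronic energy in the gas phase, the change from B3LYP-D3(BJ)/def2-SVP to M06-2X/def2-TZVP//B3LYP-D3(BJ)/def2-SVP moves the barrier, counted from the minimum at the reactant end of the path, by 0.2 kcal/mol, which counts as about the same.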